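Given the reaction `CC(=O)OC[C:3]1=[CH:7][CH:5]=[CH:2][C@@H:8]1[SiH3:9]>>CC(=O)OC[C:3]1=[CH:8][C@@H:2]([SiH3:9])[CH:5]=[CH:7]1`, which bonds have to be made and broken, and what sits at the reacting atoms? As drawn, from left to right, this step is a [1,5]-sigmatropic shift of a silyl group around a cyclopentadiene ring. The bond Si9-C2 has to be made and the bond Si9-C8 has to be broken; the other four changes are changes of bond order inside the ring. The reactant is a cyclopentadiene with a five-membered carbon ring, read round as C3, C7, C5, C2, C8. C8 is the one saturated ring carbon: it bears the silyl group through Si9 and one hydrogen, and it is a stereocentre as drawn. C3 bears no hydrogen; it carries the side chain, a methylene group joined to the oxygen of an acetate ester. C7, C5 and C2 each bear one hydrogen. The two ring double bonds are C7-C3 and C2-C5, linked through the single bond C5-C7. C2, the atom that takes up Si9, is a ring neighbour of C8. The five ring atoms stay joined as they were, Si9 keeps its three hydrogens, and the side chain on C3 is drawn alike on both sides. Within the ring, C8-C3 rises to a double bond and C5-C7 rises to a double bond, while C2-C5 drops to a single bond and C7-C3 drops to a single bond. In the product, C2 is the saturated ring carbon and the new stereocentre, bearing Si9 and one hydrogen, and C8 keeps one hydrogen as a doubly bonded ring carbon. Barriers from the reactant at its lowest located minimum, in electronic energy, in the gas phase, on geometries optimised at B3LYP-D3(BJ)/def2-SVP. At B3LYP-D3(BJ)/def2-SVP this step's barrier is 14.1 kcal/mol, at B3LYP-D3(BJ)/def2-TZVP 13.6 kcal/mol: a move by -0.5 kcal/mol. In its class, 212 steps computed alike, the same change comes to -0.1 kcal/mol in the median and to between -0.5 kcal/mol and +0.3 kcal/mol in eight of ten: this step lies at the lower edge of that span. A small median move, -0.1 kcal/mol: on a next step of this class computed alike allow for 0.4 kcal/mol around the barrier at B3LYP-D3(BJ)/def2-SVP with the median added: so near the sum came to the barrier at B3LYP-D3(BJ)/def2-TZVP in eight of ten or more of these steps. Held against this step: the sum, 14.0 kcal/mol, lies 0.4 kcal/mol from the barrier at B3LYP-D3(BJ)/def2-TZVP, 13.6 kcal/mol: inside the allowance.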